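Exam question: which bonds change in the step `CC(C)(C)[N+:3](O)([O-:8])[CH3:2]>>CC(C)(C)[N:3](O)[O:8][CH3:2]`, and how high is its barrier? As drawn, four groups sit on N3: a tert-butyl group, a hydroxyl group, the methyl carbon C2 and the oxide oxygen O8. N3 bears the formal positive charge, O8 bears the formal negative charge, and the molecule as a whole is neutral. The bonds that change in this step: a carbon-oxygen bond forms and a carbon-nitrogen bond breaks; the members of its class, steps that start from one molecule, drawn from a public data set and recomputed here, share this pattern. The sorting looks at the changing bonds and at which of them share an atom, at nothing beyond in the molecule; the members hold up to 10 non-hydrogen atoms. The reacting atoms are C2, N3 and O8, linked in the reactant as a chain with N3 in the middle. C2 carries three hydrogens and is bonded to N3 as its only other partner. O8 is a terminal oxygen with N3 as its only partner. Next to N3, the tert-butyl group joins through a carbon that carries three methyl groups and no hydrogen. In this step the methyl group changes partner from N3 to O8: C2-O8 forms and C2-N3 breaks. C2 is the atom shared by the bond that forms and the bond that breaks. At the saddle point, C2, N3 and O8 form a ring of three atoms. New in the product `[CH3:2][O:8][N:3](O)C(C)(C)C` is the methoxy group: C2 now bears its three hydrogens and O8, O8 bears C2 and N3, and N3 bears three groups, with no formal charge on either atom. The two barriers told here count from the minimum at the reactant end of the path; in this class one molecule passes through the saddle point; all at B3LYP-D3(BJ)/def2-SVP in the gas phase, the geometries and harmonic frequencies too. Vibrations keep half a quantum each even at absolute zero: the zero-point energy; its change on the way to the saddle point goes into the barrier. This step's barrier: 67.1 kcal/mol in electronic energy, 64.8 kcal/mol with zero-point energy; the correction is -2.3 kcal/mol. In the 137 steps counted for this class the median correction is -2.1 kcal/mol, four in five from -2.7 kcal/mol to -0.9 kcal/mol; this step's correction lies inside that range. To estimate a further step of this class, take 2.1 kcal/mol off its electronic barrier and expect to be within 1.2 kcal/mol, as for at least four in five counted steps. On this step the rule predicts 65.0 kcal/mol, the calculation finds 64.8 kcal/mol, 0.2 kcal/mol away, inside the margin.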